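How far does the barrier for this loss of sulfur dioxide move between two kinds of calculation, and what should I allow for on a next step of its class?

Start with the groups that sit on and next to the reacting atoms in `C[C:2]1=[CH:1][C@H:3](C)[S:8](=O)(=O)[CH2:4]1>>C[C:2](/[CH:1]=[CH:3]\C)=[CH2:4].O=[S:8]=O`. S8 carries two oxygens, each joined to it by a double bond, and it stands between C3 and C4 in a five-membered ring. C3 bears a methyl group and one hydrogen and is a stereocentre as drawn, while C4 is a methylene carbon with two hydrogens. Next to these, C1 bears one hydrogen and C2 bears a second methyl group, and C1 and C2 are joined by the one carbon-carbon double bond of the ring.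

The step drawn here, read from left to right, is a cheletropic loss of sulfur dioxide from a 3-sulfolene to a diene.

The two bonds that hold S8 in the ring are the ones that break: C3-S8 and C4-S8. Both oxygens stay on S8, which leaves as `O=S=O`, and the five-membered ring is gone. In the carbon chain left behind, C3-C1 rises to a double bond, C2-C4 rises to a double bond, and C1-C2 drops to a single bond. That gives the open-chain diene `[CH2:4]=[C:2](C)/[CH:1]=[CH:3]\C`. C4 is now a methylene end, C2 still bears its methyl group, and C3 bears its methyl group and one hydrogen, with the stereocentre gone. The C3-C1 double bond is drawn cis, with C2 and the methyl group on C3 on the same side.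

Gas phase, electronic energies, barriers from the reactant at its lowest located minimum; the geometries come from B3LYP-D3(BJ)/def2-SVP. At B3LYP/def2-SVP this step's barrier is 24.4 kcal/mol, at B3LYP-D3(BJ)/def2-SVP 24.2 kcal/mol: a move by -0.2 kcal/mol. That move has a median of 0.0 kcal/mol in its class (477 steps computed alike) and runs from -1.0 kcal/mol to +1.1 kcal/mol in eight of ten: this step lies inside that span. Between B3LYP/def2-SVP and B3LYP-D3(BJ)/def2-SVP the class's median move is small, 0.0 kcal/mol: on a next step of this class computed alike it is the allowance that counts: 1.1 kcal/mol around the barrier at B3LYP/def2-SVP with the median added, as in eight of ten or more of these steps. Tried on this step: 24.4 kcal/mol expected, 24.2 kcal/mol found at B3LYP-D3(BJ)/def2-SVP: off by 0.2 kcal/mol, inside the allowance. With the geometries unchanged, a better level, ωB97M-V/def2-TZVP, gives this step a barrier of 38.9 kcal/mol.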